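`CS[C:8](=[S:1])[O:5][c:4]1ccccc1-c1ccccc1Cl`

The bonds on this board today are C4-S1, which forms, and C4-O5, which breaks, and we write them straight into the reaction as drawn: `CS[C:8](=[S:1])[O:5][c:4]1ccccc1-c1ccccc1Cl>>CS[C:8]([S:1][c:4]1ccccc1-c1ccccc1Cl)=[O:5]`. As drawn, from left to right, this step is a 1,3 shift of an aryl group from oxygen to sulfur in O-aryl thiono compounds.

Let us read the left-hand side slowly. Two benzene rings of six atoms each are joined to one another. C4 is a carbon of the first ring, and the ring carbon next to C4 carries the second ring. That second ring has a chlorine on the carbon next to its own point of attachment. O5 links C4 to C8, and C8 carries S1 through a double bond and also bears a methylthio group.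

Now the right-hand side. C4 is bonded to S1, S1 to C8, and C8 carries O5 through a double bond and still bears the methylthio group. We can trace each atom across the arrow. S1 has C8 as its one partner on the left, and C4 and C8 on the right. O5 has C4 and C8 on the left, and C8 alone on the right. C4 has O5 as its one partner outside the ring on the left, and S1 on the right.

The drawing asks two further things of C8: O5-C8 rises to a double bond, and C8-S1 drops to a single bond.

We fix our terms now, ahead of any numbers. What follows is electronic energy at B3LYP-D3(BJ)/def2-SVP in the gas phase, with each barrier counted from the minimum at the reactant end of the path, wherever nothing else is named. Also, by bond order is meant the Wiberg bond order in the IAO basis. The path has a single stage.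

Let us put a finger on C4 and look at its two partners, S1 and O5. In the calculation, at 1% of the stretch of the path in which the bonds change, the electronic energy at B3LYP-D3(BJ)/def2-SVP in the gas phase is 17.6 kcal/mol above the minimum at the reactant end of the path, with C4-S1 at 2.62 Å (bond order 0.06), C4-O5 at 1.46 Å (0.89).

Where does the transition state lie? The calculation finds that the transition state lies at 48% of the stretch of the path in which the bonds change.

How high does it stand? The climb comes out as a 42.0 kcal/mol barrier in electronic energy above the minimum at the reactant end of the path at B3LYP-D3(BJ)/def2-SVP in the gas phase, right beside a 43.2 kcal/mol barrier in electronic energy above the minimum at the reactant end of the path at ωB97M-V/def2-TZVP//B3LYP-D3(BJ)/def2-SVP in the gas phase.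

And where does the transition state stand in terms of bond order? At the transition state the two forming and breaking bonds stand, on average, at 54% of their change in bond order; under 40% counts as early and over 60% as late, so it is central; the per cent of the stretch measures something else, the place on the way.

We go back to C4 and read off S1 and O5 once more. On the computed path, at 50% of the stretch of the path in which the bonds change, the electronic energy at B3LYP-D3(BJ)/def2-SVP in the gas phase is 41.9 kcal/mol above the minimum at the reactant end of the path, with C4-S1 at 2.31 Å (bond order 0.55), C4-O5 at 1.89 Å (0.39).

From the point at 50% of that stretch the energy has 52.5 kcal/mol yet to fall to the minimum at the product end of the path. For the step as a whole, the calculation has a -10.6 kcal/mol reaction energy in electronic energy between the minima at the two ends of the path at B3LYP-D3(BJ)/def2-SVP in the gas phase.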